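What happens to the barrier of `Fc1ccc([C@H:9]2[CH:6]=[CH:7][S:1]2)cc1>>Fc1ccc(/[CH:9]=[CH:6]/[CH:7]=[S:1])cc1` when the 4-fluorophenyl group on C9 gives way to a 2-pyridyl group, as in `c1ccc([C@@H:9]2[CH:6]=[CH:7][S:1]2)nc1>>c1ccc(/[CH:9]=[CH:6]/[CH:7]=[S:1])nc1`?

Start with what is drawn. The reactants are `Fc1ccc([C@H]2C=CS2)cc1` and `C1=C[C@@H](c2ccccn2)S1`, each a four-membered ring of one sulfur and three carbon atoms. The two reactions differ in one group and in nothing else. The 4-fluorophenyl group is a benzene ring with a fluorine opposite its point of attachment; the 2-pyridyl group has a ring nitrogen beside its point of attachment.

Where does that group stand relative to the reacting atoms? S1-C9 breaks, and the group sits directly on C9, one of the two atoms of that bond.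

What else changes as the ring opens? Along the path the bond orders shift as well, and the bond orders are of Wiberg's kind, in the IAO basis, at B3LYP-D3(BJ)/def2-SVP. S1-C7 and C6-C9 each rise to a double bond, and C7-C6 drops to a single bond.

That leaves the open questions. Does the group on C9 alter the height of the barrier? Does it alter the length of S1-C9 at the transition state? Does it alter the energy at the end of the step?

Take the barrier. Here the level is ωB97M-V/def2-TZVP//B3LYP-D3(BJ)/def2-SVP in the gas phase, energies are told in electronic energy and a barrier is measured from the reactant at its lowest located minimum, save where something else is named. In the calculation, from the 4-fluorophenyl member to the 2-pyridyl member the barrier in electronic energy above the reactant at its lowest located minimum at ωB97M-V/def2-TZVP//B3LYP-D3(BJ)/def2-SVP in the gas phase goes up by 3.2 kcal/mol, from 21.6 kcal/mol to 24.8 kcal/mol.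

Next come the transition states, one member beside the other. S1-C9 is the bond to ask about, with the varied group on one of its atoms. How long is it in each member? In the optimised structures, S1-C9 at the transition state of the 4-fluorophenyl member, 2.49 Å, and that bond at the transition state of the 2-pyridyl member, 2.46 Å, are about the same.

Where does each saddle point stand along the path? As computed, the transition state is central in both members.

Where does the step end? Both members finish as an open chain with a carbon-sulfur double bond at one end and the varied group at the other. Computed from ring to open chain, the reaction energy in electronic energy between the reactant and the product, each at its lowest located minimum at ωB97M-V/def2-TZVP//B3LYP-D3(BJ)/def2-SVP in the gas phase for the 4-fluorophenyl member, -7.1 kcal/mol, and that for the 2-pyridyl member, -6.6 kcal/mol, are about the same.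

How does the comparison of the barriers look with the method used for the geometries? The geometry optimisation has its own pair of barriers, and in the calculation the barrier in electronic energy above the reactant at its lowest located minimum at B3LYP-D3(BJ)/def2-SVP in the gas phase for the 4-fluorophenyl member, 14.0 kcal/mol, is lower than that for the 2-pyridyl member, 17.4 kcal/mol.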